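Here is the problem as it is set. You are given the step `C=[N:7][C:6](C)(O)[N:4]=[CH2:8]>>C=[N:7][CH2:8]/[N:4]=[C:6](\C)O`, one molecule on each side. What follows is electronic energy at B3LYP-D3/TZVP in the gas phase wherever nothing else is named, with each barrier counted from the reactant as the data set optimised it on its own. The energies are the RGD1 data set's own, at B3LYP-D3/TZVP; the set assigned the saddle point to this reaction with a trained classifier and reports no path followed from it at a DFT level; bond orders and charges are ours, at B3LYP-D3(BJ)/def2-SVP on the data set's geometries. How high is the barrier, and where does the transition state stand between reactant and product?

Begin with the drawings. In the reactant `C=[N:7][C:6](C)(O)[N:4]=[CH2:8]`, C6 carries a methyl group, a hydroxyl group and two nitrogens, N4 and N7. N4 is doubly bonded to the methylene carbon C8, and N7 bears a methylene group of its own. In the product `C=[N:7][CH2:8]/[N:4]=[C:6](\C)O`, N7 sits on C8. Which bonds change, then? C8-N7 forms and C6-N7 breaks. C8-N4 drops to a single bond, and C6-N4 rises to a double bond. Which atoms take part? C6, N4, C8 and N7, so the reacting atoms make a ring of four, with N7 held between the two carbons.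

What would you say about the barrier from the structures alone? The forecaster reasoned that a shift of this kind through a four-membered ring should be costly. It reasoned that the lone pair on N7 could serve the new bond to C8, which should ease the shift. The forecaster thought that the hydroxyl group on C6 would support the positive character growing there. It thought that the methylene group on N7 should weaken N7 as a nucleophile, which would limit that help. For this case the calculation gives a barrier of 48.3 kcal/mol in electronic energy at B3LYP-D3/TZVP in the gas phase (above the reactant as the data set optimised it on its own). On the height of the barrier: the blind forecast of 38.0 kcal/mol for the barrier in electronic energy at B3LYP-D3/TZVP in the gas phase (above the reactant as the data set optimised it on its own) came out 10.3 kcal/mol too low.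

And the other direction? The calculation gives a reaction energy of -2.3 kcal/mol in electronic energy at B3LYP-D3/TZVP in the gas phase (between the molecules of the two sides, each as the data set optimised it on its own). For the way back it gives a reverse barrier of 50.6 kcal/mol in electronic energy at B3LYP-D3/TZVP in the gas phase (above the product as the data set optimised it on its own).

Now the geometry of the ring. The forecaster expected both partial bonds to N7 to be long and fairly symmetric. On the new bond: the blind forecast of 2.10 Å for C8-N7 at the transition state came out 0.06 Å too short, which counts as a hit. On the bond that is given up: the forecast of 2.05 Å for C6-N7 came out 0.15 Å too short, which counts as a hit.

How far has each bond come at the saddle point? You need a definition for that: by bond order is meant the Wiberg bond order in the IAO basis, by charge the IAO charge, at B3LYP-D3(BJ)/def2-SVP on the data set's geometries. The bonds to N7 show a bond order of 0.45 for C8-N7 at the transition state and a bond order of 0.36 for C6-N7. The two bonds at N4 show a bond order of 1.48 for C8-N4 and a bond order of 1.32 for C6-N4. As shares of the change: C8-N7 has made 45% of its change in bond order, and C6-N7 has made 64% of its change in bond order. Comparing the two in this one picture, C6-N7 is further along than C8-N7 at the transition state. Does C6 carry positive charge there? The calculation puts 0.42 e on C6 at the transition state and -0.33 e on N7. For the position you were asked about, the two forming and breaking bonds have made 54% of their change in bond order on average, and the transition state is central.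

Answer: a barrier of 48.3 kcal/mol in electronic energy at B3LYP-D3/TZVP in the gas phase (above the reactant as the data set optimised it on its own); a central transition state.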